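Start with the groups as drawn in `[CH2:9]=[CH:2][O:8][CH2:7]/[CH:6]=[CH:3]/C1CC1`. A cyclopropyl group sits on C3, one end of the double bond between C3 and C6. C3 carries that ring and one hydrogen; C6 carries one hydrogen and is joined to C7, a methylene carbon. The double bond is drawn trans, with the cyclopropyl group and C7 on opposite sides. C7 is bonded to the ether oxygen O8, and O8 is bonded on its other side to C2, the inner carbon of a vinyl group whose bare methylene end is C9. So C3, C6, C7, O8, C2 and C9 run in a row, and the cyclopropyl group is the lone substituent on that row. The ring itself has three carbons, and none of its bonds changes.

The whole reaction is `C1CC1/[CH:3]=[CH:6]/[CH2:7][O:8][CH:2]=[CH2:9]>>C1CC1[C@@H:3]([CH2:9][CH:2]=[O:8])[CH:6]=[CH2:7]`. The two ends of the row reach each other: C9-C3 forms, a new carbon-carbon bond, and in the same step O8-C7 breaks, which cuts the ether link. At the transition state the reacting atoms make a ring of six atoms, in a chair shape. C2-O8 rises to a double bond, and C7-C6 rises to a double bond as well. C9-C2 drops to a single bond, and C6-C3 drops to a single bond.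

The product is `[CH2:7]=[CH:6][C@H:3]([CH2:9][CH:2]=[O:8])C1CC1`, an aldehyde that also carries a vinyl group. C3 now holds four different groups: the cyclopropyl ring, still whole; one hydrogen; the vinyl group made of C6 and C7; and the methylene carbon C9, bonded to the aldehyde carbon C2. So C3 is a stereocentre, drawn with one defined configuration. O8 ends as the aldehyde oxygen, and C7 is now the methylene end of the vinyl group.

This reaction's class has a card, which rests on 55 reactions of our own computing; each is, as drawn, a Claisen-type [3,3]-sigmatropic rearrangement of an allyl vinyl or allyl aryl ether, sulfide or amine, and has a path that joins its two ends; all of them are computed here along the path that passes through a chair-shaped saddle point, start from a 6-substituted allyl vinyl ether, and vary in the (E) group on the end carbon of the allyl part. The level is ωB97M-V/def2-TZVP//B3LYP-D3(BJ)/def2-SVP in the gas phase, the energies are electronic, and a barrier counts from the minimum at the reactant end of the path. Eight of ten barriers of the card lie between 31.0 kcal/mol and 32.4 kcal/mol; the median is 31.7 kcal/mol. How far such an estimate carries, the members show: left out in turn and given the median of the others, they are missed by 0.4 kcal/mol on the mean; for 100% of them the estimate lies within two kcal/mol. This reaction's own estimate, made without it, is 31.7 kcal/mol. The barrier from the calculation itself is 31.6 kcal/mol. That lies inside the span of the card's middle eight tenths. The estimate missed by 0.1 kcal/mol, too high; that is smaller than the card's mean error of 0.4 kcal/mol. At the saddle point, C9-C3: between 2.33 Å and 2.39 Å in eight of ten of the card's reactions, 2.37 Å by the card's estimate, 2.37 Å in the calculation; O8-C7: between 1.92 Å and 2.02 Å in eight of ten of the card's reactions, 1.97 Å by the card's estimate, 1.98 Å in the calculation. As judged by how far its bonds have changed, the saddle point is central.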